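`CS(=O)(=O)[N:9]=[N+:4]=[N-:1].CO/[CH:6]=[CH:7]/[N+](=O)[O-]`

Start with the ring of five atoms in which the bonds change: N9, N4, N1, C7 and C6. The step as drawn is `CS(=O)(=O)[N:9]=[N+:4]=[N-:1].CO/[CH:6]=[CH:7]/[N+](=O)[O-]>>CO[C@H:6]1[N:9](S(C)(=O)=O)[N:4]=[N:1][C@@H:7]1[N+](=O)[O-]`. The step drawn here, read from left to right, is a 1,3-dipolar cycloaddition of an azide to an alkene. Partner A is `CS(=O)(=O)[N:9]=[N+:4]=[N-:1]`, which bears N1, N4 and N9, and partner B is `CO/[CH:6]=[CH:7]/[N+](=O)[O-]`, which bears C6 and C7.

What do you see when you compare the two sides? Two bonds form, N9-C6 and N1-C7, and they close the ring. C6-C7 drops to a single bond, and N9-N4 drops to a single bond too. Now look at what sits on the reacting atoms. C6 carries the methoxy group, C7 carries the nitro group and N9 carries the methylsulfonyl group, while N1 and N4 carry no substituent. That leaves you with some open questions. How far have the new bonds come at the saddle point? Which partner gives electrons to the other? What does it cost to bend each partner into shape? How high is the barrier, and where does the step end?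

Take the geometry next. The optimised structure at the saddle point has lengths of 2.11 Å for N9-C6 and 2.11 Å for N1-C7 at the transition state. The closed ring has N9-C6 at 1.47 Å at the product end of the path and N1-C7 at 1.48 Å.

To go beyond lengths you need bond orders, and charges are IAO charges and bond orders are Wiberg bond orders in the IAO basis, at B3LYP-D3(BJ)/def2-SVP. The bond order of N9-C6 at the transition state, 0.31, is smaller than that of N1-C7, 0.39. How far along are the new bonds? On average the two forming bonds stand at 36% of their change in bond order at the transition state, with a synchronicity of 0.92 at the transition state. And the bonds within the partners? In that structure you find a C6-C7 bond order of 1.33 at the transition state, an N9-N4 bond order of 1.34 and an N4-N1 bond order of 2.11. Where does this point lie between the two ends? The saddle point is early, and along the path the bonds change in one stage.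

Which way do the electrons go? Partner B has given up 0.11 e of charge at the transition state, and partner A has taken up 0.11 e of charge at the transition state. Turn to the frontier orbitals and you see that the gap from the HOMO of partner B to the LUMO of partner A at B3LYP-D3(BJ)/def2-SVP, 5.3 eV, is smaller than the gap from the HOMO of partner A to the LUMO of partner B at B3LYP-D3(BJ)/def2-SVP, 6.1 eV.

Now for the energies. Energies are given in electronic energy at ωB97X-D/def2-TZVP//B3LYP-D3(BJ)/def2-SVP in the gas phase and a barrier is counted from the complex of the two partners, unless something else is named. How high is the climb? The calculation gives a 25.9 kcal/mol barrier at ωB97X-D/def2-TZVP//B3LYP-D3(BJ)/def2-SVP in the gas phase, in electronic energy, above the complex of the two partners. What about the price of bending the partners? The electronic distortion energy of partner B at B3LYP-D3(BJ)/def2-SVP in the gas phase, 10.5 kcal/mol, is smaller than that of partner A, 29.0 kcal/mol. Against that cost stands an electronic interaction energy of -29.9 kcal/mol between the two distorted partners at the transition state at B3LYP-D3(BJ)/def2-SVP in the gas phase. And where does the step end? You arrive at a reaction energy of -13.4 kcal/mol at ωB97X-D/def2-TZVP//B3LYP-D3(BJ)/def2-SVP in the gas phase, in electronic energy, between the minima at the two ends of the path.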